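Which bonds have to be made and which have to give way in `C1CC1[C:7]#[N+:4][O-:1].O=C[C:5](Cl)=[CH2:6]>>O=C[C@@:5]1(Cl)[C:7](C2CC2)=[N:4][O:1][CH2:6]1`, and what does the barrier come to?

As drawn, from left to right, this step is a 1,3-dipolar cycloaddition of a nitrile oxide to an alkene.

Start with the bonds. Two have to be made: C7-C5 and O1-C6. As drawn, none is broken outright. In the same step, C7-N4 drops to a double bond and C5-C6 drops to a single bond.

Now look at the two molecules that carry these bonds. The nitrile oxide `[O-:1][N+:4]#[C:7]C1CC1` has a chain of three heavy atoms, C7, N4 and O1. C7 is triply bonded to N4 and carries a cyclopropyl group, a saturated ring of three carbons whose own bonds stay as drawn. N4 bears a formal positive charge and O1 a formal negative charge, and the molecule as a whole is neutral.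

The alkene `[CH2:6]=[C:5](Cl)C=O` has its double bond between C5 and C6. C6 is a methylene end with two hydrogens. C5 has no hydrogen: it carries a chlorine atom and a formyl group, so every substituent of the alkene sits on that one carbon.

The new bonds pair the ends of the two molecules. C7, the carbon of the nitrile oxide, is joined to the substituted alkene carbon C5, and O1 is joined to the methylene carbon C6. At the saddle point the five reacting atoms form a ring, and in that transition state the formyl group's C=O is s-cis to the reacting C5-C6 double bond.

The product `O=C[C@:5]1(Cl)[CH2:6][O:1][N:4]=[C:7]1C1CC1` holds a new five-membered ring of C5, C7, N4, O1 and C6, and its formal charges are gone. C5 is now a stereocentre bearing the chlorine atom and the formyl group, C7 keeps the cyclopropyl group and is doubly bonded to N4, and C6 is a methylene group between O1 and C5.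

B3LYP-D3(BJ)/def2-SVP for energies, geometries and harmonic frequencies alike, ideal gases at 298.15 K and 1 atm each; in this class two molecules meet at the saddle point, and barriers count from the separated molecules.

Added here are the changes in zero-point energy and thermal enthalpy and the entropy term, which is minus the temperature times the change in entropy.

A correction of +14.0 kcal/mol leads from 6.2 kcal/mol in electronic energy to 20.2 kcal/mol in free energy.

Two molecules become one unit at the saddle point, so free motion turns into vibration: the entropy term alone comes to +13.6 kcal/mol.

Over 1,460 counted reactions of the class: a median of +13.2 kcal/mol, +11.6 kcal/mol to +14.5 kcal/mol for four in five; here it lies inside that range.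

What to try on a further reaction of the class: add 13.2 kcal/mol, allow a margin of 1.6 kcal/mol; at least four cases in five stayed inside that.

This reaction's own sum, 19.4 kcal/mol, misses the computed 20.2 kcal/mol by 0.8 kcal/mol: inside the margin.

How often such an estimate holds was counted on some computed cases of the class; for further cases it may hold less often.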